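`C[C:8]1=[C:11](C#N)[C@@:9]2(Cl)[CH:3]=[CH:10][C@@H:6]1[CH2:2][CH2:5]2>>C[c:8]1[cH:6][cH:10][cH:3][c:9](Cl)[c:11]1C#N.[CH2:2]=[CH2:5]`

`C[C@@:9]12[CH:3]=[CH:10][C@@H:6]([CH2:2][CH2:5]1)[C:8](C)=[C:11]2C#N>>C[c:9]1[cH:3][cH:10][cH:6][c:8](C)[c:11]1C#N.[CH2:2]=[CH2:5]`

The two reactions drawn here belong to one class: read from left to right, each is a retro-Diels-Alder loss of an alkene from a bicyclooctadiene to an arene.

Common to the chloro member and the methyl member is the bicyclic skeleton. Two bridgehead carbons, C9 and C6, are linked by three two-carbon bridges: C5 and C2, joined by a single bond; C3 and C10, joined by a double bond; and C11 and C8, also joined by a double bond. C11 is bonded to C9 and carries the cyano group, while C8 is bonded to C6 and carries a methyl group. C6 bears a hydrogen. In each reaction two bonds break, C9-C5 and C6-C2, and no bond forms between atoms that are unbonded in the reactant. C2-C5 rises to a double bond, which gives ethene as one product. The six atoms C9, C3, C10, C6, C8 and C11 make up the ring of the other product, an arene. The one group that is changed stands on C9: a chlorine atom in the chloro member, a methyl group in the methyl member. It sits directly on an atom that loses a bond, and it stays on that atom in the arene. The chloro member thus gives a chloromethylbenzonitrile, the methyl member a dimethylbenzonitrile.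

The two barriers have the same kind of zero: the reactant at its lowest located minimum; one set of geometries, from B3LYP-D3(BJ)/def2-SVP, serves both levels; all barriers here are electronic energies in the gas phase; at 1.0 kcal/mol or less a gap counts as too close to call.

At M06-2X/def2-TZVP the barrier is 34.3 kcal/mol for the chloro member and 33.2 kcal/mol for the methyl member; the methyl member's is the lower by 1.1 kcal/mol.

At ωB97M-V/def2-TZVP one finds a barrier of 37.6 kcal/mol for the chloro member and of 36.4 kcal/mol for the methyl member, a gap of 1.2 kcal/mol with the methyl member as the lower.

From M06-2X/def2-TZVP to ωB97M-V/def2-TZVP the chloro member's barrier moves by +3.3 kcal/mol and the methyl member's by +3.2 kcal/mol: the gap (the methyl member's barrier less the chloro member's) goes from -1.1 kcal/mol to -1.2 kcal/mol and so moves by 0.1 kcal/mol.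

Taking the counted pairs of the class together, 101 pairs of 106 reactions, a gap moves by 0.1 kcal/mol in the median where a barrier moves by 3.2 kcal/mol (sizes alone), and by 0.3 kcal/mol or less in eight pairs of ten; among the 44 pairs with a called gap at M06-2X/def2-TZVP the order is the same at ωB97M-V/def2-TZVP for 41, the other way round for none and too close to call for 3; this pair is one of those counted.

Where a further pair of the class comes in, the gap at ωB97M-V/def2-TZVP is estimated as the gap at M06-2X/def2-TZVP, plus or minus 0.3 kcal/mol in eight cases of ten; the barriers themselves move at least twice as far: 3.2 kcal/mol in the median against 0.1 kcal/mol; none of these numbers says how accurate either level is.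

With 0.1 kcal/mol, the move of this pair's gap lies within the allowance of 0.3 kcal/mol; the order of the two holds, with the methyl member the lower at M06-2X/def2-TZVP as at ωB97M-V/def2-TZVP.

How often such an estimate holds was counted on some computed cases of the class; for further cases it may hold less often.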